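What did the forecaster have in front of it? The drawn step: `c1cc([C:8](COC/[CH:9]=[CH:3]/[CH:2]=[CH2:1])=[CH2:4])ccn1>>c1cc([C@:8]23COC[C@@H:9]2[CH:3]=[CH:2][CH2:1][CH2:4]3)ccn1`. As drawn, from left to right, this step is an intramolecular Diels-Alder reaction. The forecaster thought of the short link between C9 and C8, and it reasoned that this link would keep the two carbons within reach of each other.

What can be read off the drawing with certainty? C1, C2, C3 and C9 form a chain of two double bonds joined by a single bond. C8 and C4 form a further double bond, and C8 also carries the pyridine ring. Two methylene groups and an ether oxygen connect C9 to C8. C1-C4 and C9-C8 are the two bonds that form. C2-C3 rises to a double bond, while C1-C2, C3-C9 and C4-C8 each drop to a single bond. The product has a six-membered carbon ring and a five-membered ring holding the oxygen, and these two rings share C9 and C8.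

What should that mean for the two new bonds? The forecaster expected C8 to become a quaternary centre, so C9-C8 should be the harder bond to make. The forecaster thought the pyridine ring could hold partial charge or radical character at C8. The forecaster judged C4 to be the natural point of attack for C1. From these two arguments it expected C1-C4 to be the shorter contact at the saddle point and C9-C8 the longer one. It reasoned that the short link would limit the difference between them.

How high should the step be? The forecaster argued that closing a five-membered ring while building a quaternary centre should add to the cost. The forecaster pictured an unactivated diene adding to an aryl-substituted alkene, and it expected a barrier raised by those extra costs. What of the look of the saddle point? The forecaster expected a central transition state, one midway in bond formation overall.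

Does the path stop anywhere along the way? The path runs in one stage. What is the yardstick for the new bonds? The optimised product has C1-C4 measuring 1.56 Å at the product end of the path and C9-C8 measuring 1.56 Å.

How long are these contacts at the saddle point? The optimised structure there has C1-C4 measuring 2.21 Å at the transition state. The forecast of 2.15 Å for C1-C4 was 0.06 Å too short, which counts as a hit. And the contact at the quaternary centre? The same structure has C9-C8 measuring 2.32 Å. The forecast of 2.45 Å for C9-C8 was 0.13 Å too long, which counts as a hit. Set side by side, C9-C8 at the transition state, 2.32 Å, is longer than C1-C4, 2.21 Å.

How much bonding do those distances carry? A definition has to come before any figure: by bond order is meant the Wiberg bond order in the IAO basis, by charge the IAO charge, at B3LYP-D3(BJ)/def2-SVP. The saddle point carries C1-C4 with a bond order of 0.41 at the transition state and C9-C8 with a bond order of 0.26. In the old chain of double bonds the same structure has C2-C3 with a bond order of 1.36 and C1-C2 with a bond order of 1.50, along with C3-C9 with a bond order of 1.51. For the remaining double bond there is C4-C8 with a bond order of 1.46.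

What share of the whole change do the new bonds represent at that point? C1-C4 stands at 41% of its change in bond order, and C9-C8 stands at 27% of its change in bond order. The two forming bonds have made 34% of their change in bond order on average, and the structure has a synchronicity of 0.80 at the transition state. The blind forecast that the transition state would be central does not hold: the transition state is early.

That leaves the energies, and a height needs a convention before it can be read: barriers are counted from the minimum at the reactant end of the path; unless something else is named they are given in electronic energy, in the gas phase, at PBE0-D3(BJ)/def2-TZVP//B3LYP-D3(BJ)/def2-SVP. For the overall step the calculation sets down a -34.6 kcal/mol reaction energy in electronic energy between the minima at the two ends of the path at PBE0-D3(BJ)/def2-TZVP//B3LYP-D3(BJ)/def2-SVP in the gas phase.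

Does the surrounding medium alter the height of the barrier? Going from the gas phase to the SMD (solvation model based on density) continuum model of acetonitrile at B3LYP-D3(BJ)/def2-SVP, in electronic energy, moves the barrier, counted from the reactant at its lowest located minimum, by 0.5 kcal/mol, which counts as about the same, and going from the gas phase to the SMD (solvation model based on density) continuum model of toluene at B3LYP-D3(BJ)/def2-SVP, in electronic energy, moves the barrier, counted from the reactant at its lowest located minimum, by 0.0 kcal/mol, which counts as about the same.

How much depends on the choice of method, and what is the height itself? On the geometries optimised at B3LYP-D3(BJ)/def2-SVP, the saddle point's and those of the minima on both sides, the barrier in electronic energy above the minimum at the reactant end of the path in the gas phase comes to 16.1 kcal/mol at B3LYP-D3(BJ)/def2-SVP, 16.0 kcal/mol at B3LYP-D3(BJ)/6-31G(d), 18.3 kcal/mol at B3LYP-D3(BJ)/def2-TZVP, 20.7 kcal/mol at ωB97X-D/def2-SVP and 14.9 kcal/mol at PBE0-D3(BJ)/def2-TZVP. The blind forecast of 24.0 kcal/mol for the barrier in electronic energy above the minimum at the reactant end of the path at PBE0-D3(BJ)/def2-TZVP//B3LYP-D3(BJ)/def2-SVP in the gas phase was 9.1 kcal/mol too high.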